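Question: for the step `C[C:5]1=[C:1](c2cccc([N+](=O)[O-])c2)[CH2:6][S:3](=O)(=O)[CH2:9]1>>C[C:5]([C:1](c1cccc([N+](=O)[O-])c1)=[CH2:6])=[CH2:9].O=[S:3]=O`, which bonds change, and how high is its barrier?

The bonds C6-S3 and C9-S3 break. C6-C1 rises to a double bond, C5-C9 rises to a double bond, and C1-C5 drops to a single bond. No bond forms between atoms that were unbonded: every carbon-carbon link of the product is already there in the reactant.

The reactant `C[C:5]1=[C:1](c2cccc([N+](=O)[O-])c2)[CH2:6][S:3](=O)(=O)[CH2:9]1` is a five-membered ring of C5, C1, C6, S3 and C9. S3 is the one atom of the ring that is not carbon, and it carries two doubly bonded oxygen atoms. C1 and C5 share the one double bond of the ring. C5 carries a methyl group, and C1 carries a phenyl ring with a nitro group in the meta position. C6 and C9 are methylene carbons, each bonded to S3 and to one alkene carbon. C6 stands next to the aryl-bearing C1 and C9 next to the methyl-bearing C5, so C6-S3 and C9-S3 are two different bonds.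

Breaking both bonds at S3 opens the ring and releases the sulfur atom with its two oxygen atoms as sulfur dioxide, `O=S=O`. The four ring carbons that remain form the open chain C9, C5, C1, C6, which is the diene `[CH2:9]=[C:5](C)[C:1](=[CH2:6])c1cccc([N+](=O)[O-])c1`. C9 and C6 are its two terminal methylene carbons, with the methyl group on C5 and the aryl group on C1. The methyl group, the phenyl ring and the nitro group carry none of the changing bonds. These five bond changes belong to the same step, with one saddle point between the ring and the two products.

Energies are electronic, at B3LYP-D3(BJ)/def2-SVP; the barrier is counted from the minimum at the reactant end of the path; each number in a solvent rests on single points at the gas-phase geometries and is set against the gas phase; 0.5 kcal/mol or less counts as about the same. For this step the calculation finds a barrier of 20.3 kcal/mol in the gas phase. The conductor-like model raises the barrier by 2.6 kcal/mol in acetonitrile and raises it by 1.5 kcal/mol in toluene. SMD raises the barrier by 3.0 kcal/mol in acetonitrile and raises it by 1.7 kcal/mol in toluene. Which of the two continuum models is used, the conductor-like one or SMD, moves the barrier by no more than 0.5 kcal/mol for either solvent. By charge is meant the IAO charge. The labelled atoms are the sulfur atom S3 and the four ring carbons C1, C5, C6 and C9 as drawn; at them C6-S3 and C9-S3 break, C6-C1 and C5-C9 rise to double bonds, and C1-C5 drops to a single bond. At the transition state the labelled atoms bear 0.64 e less charge, signs aside, than at the reactant end of the path. Take 100 steps computed alike whose labelled atoms bear over 0.10 e less charge, signs aside, at the transition state: acetonitrile in the conductor-like model lowers the barrier in 31 of them, leaves it about the same in 35 and raises it in 34; this step is among the 34 with the higher barrier; in SMD acetonitrile raises this step's barrier. With the geometries unchanged, a better level, ωB97M-V/def2-TZVP, gives this step a gas-phase barrier of 34.8 kcal/mol.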